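In `COC(=O)Oc1cc[c:5]([O:2][C:9](SC)=[S:3])cc1>>COC(=O)Oc1cc[c:5]([S:3][C:9](SC)=[O:2])cc1`, C5-S3 has to form and C5-O2 has to break. Take the drawing atom by atom and trust only what can be counted. C5 is a ring carbon; in the reactant its neighbours are two ring carbons and O2, in the product two ring carbons and S3. S3 and C5 share no bond in the reactant, and O2 and C5 share none in the product. O2 is the bridge between C5 and C9 in the reactant, and S3 is that bridge in the product. C9 stays bonded to O2, to S3 and to the sulfur of the methylthio group on both sides, three neighbours each time. C9-S3 drops to a single bond and O2-C9 rises to a double bond. Read that way, O2 and S3 swap roles: each is the bridge on one side and the doubly bonded atom on the other. Para to C5 the ring carries a methoxycarbonyloxy group, drawn alike on both sides.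

As drawn, from left to right, this step is a 1,3 shift of an aryl group from oxygen to sulfur in O-aryl thiono compounds.

Heights and distances have to come from the calculation. Unless something else is named, barriers are counted from the minimum at the reactant end of the path and given in electronic energy, in the gas phase, at B3LYP-D3(BJ)/def2-SVP. Likewise, by bond order is meant the Wiberg bond order in the IAO basis, by charge the IAO charge.

Start with C5, the atom that both changing bonds share: how far off is S3 there, and how tight is the hold of O2? The point at 5% of the stretch of the path in which the bonds change has an electronic energy at B3LYP-D3(BJ)/def2-SVP in the gas phase of 18.8 kcal/mol above the minimum at the reactant end of the path, with 2.58 Å for C5-S3 (bond order 0.07), 1.49 Å for C5-O2 (0.87).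

What about the top of the climb: where does the transition state lie? The transition state comes at 48% of the stretch of the path in which the bonds change. How far have the bond changes come by then? Judged by how far the bond changes have come at the transition state, 53% on average (under 40% early, over 60% late), the transition state is central; the per cent of the stretch says where it lies on the way, which is another measure. How high does it stand? The climb comes out as a 40.9 kcal/mol barrier in electronic energy above the minimum at the reactant end of the path at B3LYP-D3(BJ)/def2-SVP in the gas phase. Beside it stands a 42.1 kcal/mol barrier in electronic energy above the minimum at the reactant end of the path at ωB97M-V/def2-TZVP//B3LYP-D3(BJ)/def2-SVP in the gas phase. The path has a single stage.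

Now the other side of the transition state, and the same atoms: what is left between C5 and O2, and how close has S3 come to C5? The point at 76% of the stretch of the path in which the bonds change has an electronic energy at B3LYP-D3(BJ)/def2-SVP in the gas phase of 29.1 kcal/mol above the minimum at the reactant end of the path, with 2.14 Å for C5-S3 (bond order 0.84), 2.12 Å for C5-O2 (0.11).

From the point at 76% of that stretch the energy has 42.8 kcal/mol yet to fall to the minimum at the product end of the path. For the step as a whole, the calculation gives a reaction energy of -13.7 kcal/mol in electronic energy between the minima at the two ends of the path at B3LYP-D3(BJ)/def2-SVP in the gas phase.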